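How high is the barrier for this step, and how much does that number depend on the level of theory?

Let us begin with what the drawing tells us. In `C[C@H:6]1[CH:1]=[C:3](C2OCCO2)[CH2:4][N:7]=[N:9]1` the six-membered ring runs C6, C1, C3, C4, N7, N9. C6 carries a methyl group and is bonded to N9. C3 carries a five-membered ring with two oxygen atoms, and it is bonded to C1 and C4. C4 is a methylene group bonded to N7. N7 and N9 share a double bond, and so do C1 and C3.

The whole step, as drawn, is `C[C@H:6]1[CH:1]=[C:3](C2OCCO2)[CH2:4][N:7]=[N:9]1>>C/[CH:6]=[CH:1]/[C:3](C1OCCO1)=[CH2:4].[N:7]#[N:9]`.

The step drawn here, read from left to right, is a retro-Diels-Alder loss of dinitrogen from a 3,6-dihydropyridazine to a diene.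

Compare the two sides. C6-N9 and C4-N7 break. C6-C1 rises to a double bond, C3-C4 rises to a double bond, and C1-C3 drops to a single bond. N7-N9 rises to a triple bond, and the two nitrogen atoms leave as `N#N`.

The saddle point and the minima on both sides were optimised at B3LYP-D3(BJ)/def2-SVP, and every other level here is a single point on those geometries. What, then, is the barrier at each level? What reaction energy comes with each? And how far does each barrier lie from the one at the geometry's own level?

To start, unless something else is named, an energy here is an electronic energy at B3LYP-D3(BJ)/def2-SVP in the gas phase, and a barrier is counted from the reactant at its lowest located minimum. The computed step has a barrier in electronic energy above the reactant at its lowest located minimum at B3LYP-D3(BJ)/def2-SVP in the gas phase that comes to 8.8 kcal/mol.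

Now the other levels, beginning with those whose names differ from the geometry's own in one part. With the dispersion term left out, the calculation finds a barrier in electronic energy above the reactant at its lowest located minimum at B3LYP/def2-SVP//B3LYP-D3(BJ)/def2-SVP in the gas phase that comes to 9.9 kcal/mol. A change of basis set brings a barrier in electronic energy above the reactant at its lowest located minimum at B3LYP-D3(BJ)/6-31G(d)//B3LYP-D3(BJ)/def2-SVP in the gas phase that comes to 8.1 kcal/mol. A further basis set brings a barrier in electronic energy above the reactant at its lowest located minimum at B3LYP-D3(BJ)/def2-TZVP//B3LYP-D3(BJ)/def2-SVP in the gas phase that comes to 7.9 kcal/mol. Two levels with other functionals close the list. One of them has a barrier in electronic energy above the reactant at its lowest located minimum at M06-2X/def2-TZVP//B3LYP-D3(BJ)/def2-SVP in the gas phase that comes to 11.2 kcal/mol. The other has a barrier in electronic energy above the reactant at its lowest located minimum at ωB97X-D/def2-SVP//B3LYP-D3(BJ)/def2-SVP in the gas phase that comes to 14.2 kcal/mol.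

Now the reaction energies, in the same order of levels. The calculation assigns the step a reaction energy of -30.7 kcal/mol in electronic energy between the separate, relaxed molecules of the two sides at B3LYP-D3(BJ)/def2-SVP in the gas phase. Next stand a reaction energy of -34.7 kcal/mol in electronic energy between the separate, relaxed molecules of the two sides at B3LYP/def2-SVP//B3LYP-D3(BJ)/def2-SVP in the gas phase and a reaction energy of -29.5 kcal/mol in electronic energy between the separate, relaxed molecules of the two sides at B3LYP-D3(BJ)/6-31G(d)//B3LYP-D3(BJ)/def2-SVP in the gas phase. Then come a reaction energy of -36.3 kcal/mol in electronic energy between the separate, relaxed molecules of the two sides at B3LYP-D3(BJ)/def2-TZVP//B3LYP-D3(BJ)/def2-SVP in the gas phase and a reaction energy of -36.4 kcal/mol in electronic energy between the separate, relaxed molecules of the two sides at M06-2X/def2-TZVP//B3LYP-D3(BJ)/def2-SVP in the gas phase. The list closes with a reaction energy of -28.0 kcal/mol in electronic energy between the separate, relaxed molecules of the two sides at ωB97X-D/def2-SVP//B3LYP-D3(BJ)/def2-SVP in the gas phase.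

That leaves your second question, the distance of each barrier from the geometry's own level. Take the dispersion term to begin with. At B3LYP-D3(BJ)/def2-SVP, in electronic energy, the D3(BJ) dispersion term lowers the barrier, counted from the reactant at its lowest located minimum, by 1.1 kcal/mol. Then the two basis sets. In electronic energy in the gas phase, the change from B3LYP-D3(BJ)/def2-SVP to B3LYP-D3(BJ)/6-31G(d)//B3LYP-D3(BJ)/def2-SVP moves the barrier, counted from the reactant at its lowest located minimum, by 0.7 kcal/mol, which counts as about the same. Likewise, in electronic energy in the gas phase, the change from B3LYP-D3(BJ)/def2-SVP to B3LYP-D3(BJ)/def2-TZVP//B3LYP-D3(BJ)/def2-SVP moves the barrier, counted from the reactant at its lowest located minimum, by 1.0 kcal/mol, which counts as about the same. Now the two levels with other functionals. In electronic energy in the gas phase, the change from B3LYP-D3(BJ)/def2-SVP to M06-2X/def2-TZVP//B3LYP-D3(BJ)/def2-SVP raises the barrier, counted from the reactant at its lowest located minimum, by 2.4 kcal/mol. And finally, in electronic energy in the gas phase, the change from B3LYP-D3(BJ)/def2-SVP to ωB97X-D/def2-SVP//B3LYP-D3(BJ)/def2-SVP raises the barrier, counted from the reactant at its lowest located minimum, by 5.4 kcal/mol.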